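`CO[C:7]1=[CH:1][C:3](=O)[C@@H:8]1C(C)C`

Let's look at what sits on the ring carbons before anything moves. C7 carries a methoxy group, and C8 carries an isopropyl group and one hydrogen. C1 has a single hydrogen, and C3 is the carbonyl carbon, with its oxygen outside the ring. The ring as drawn has four atoms, C7, C1, C3 and C8, and its double bond runs between C7 and C1. The step on our board is `CO[C:7]1=[CH:1][C:3](=O)[C@@H:8]1C(C)C>>CO/[C:7]([CH:1]=[C:3]=O)=[CH:8]/C(C)C`. The step drawn here, read from left to right, is an electrocyclic ring opening of a cyclobutenone to a vinylketene.

Reading across the arrow, we see that C3-C8 breaks. C7-C8 rises to a double bond, which joins the carbon bearing the isopropyl group to the carbon bearing the methoxy group. C3-C1 rises to a double bond as well, and C1-C7 drops to a single bond. On the right, C3 has double bonds on both sides, one to C1 and one to its oxygen.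

We have the saddle point and the minima on both sides as optimised at B3LYP-D3(BJ)/def2-SVP, and each of the other levels here is a single point on those geometries. Two things are open. How high does the saddle point stand above the reactant? And how far does that number differ from one level to the next? For what comes now, unless something else is named, an energy here is an electronic energy at B3LYP-D3(BJ)/def2-SVP in the gas phase, and a barrier is counted from the reactant at its lowest located minimum.

We take the shifts ahead of the barriers and go through the levels one at a time, starting from the geometry's own. In electronic energy in the gas phase, the change from B3LYP-D3(BJ)/def2-SVP to M06-2X/6-311+G(d,p)//B3LYP-D3(BJ)/def2-SVP raises the barrier, counted from the reactant at its lowest located minimum, by 2.6 kcal/mol. Now we keep the same basis set and write down the next name: in electronic energy in the gas phase, the change from B3LYP-D3(BJ)/def2-SVP to ωB97X-D/6-311+G(d,p)//B3LYP-D3(BJ)/def2-SVP raises the barrier, counted from the reactant at its lowest located minimum, by 4.3 kcal/mol. Then we keep that name and swap the basis set, and in electronic energy in the gas phase, the change from B3LYP-D3(BJ)/def2-SVP to ωB97X-D/def2-SVP//B3LYP-D3(BJ)/def2-SVP raises the barrier, counted from the reactant at its lowest located minimum, by 5.8 kcal/mol.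

With the shifts on the board, we write the barriers themselves in the same order. On the geometries optimised at B3LYP-D3(BJ)/def2-SVP, the saddle point's and those of the minima on both sides, the barrier in electronic energy above the reactant at its lowest located minimum in the gas phase comes to 28.1 kcal/mol at B3LYP-D3(BJ)/def2-SVP, 30.7 kcal/mol at M06-2X/6-311+G(d,p), 32.4 kcal/mol at ωB97X-D/6-311+G(d,p) and 33.9 kcal/mol at ωB97X-D/def2-SVP.

One more question remains for the two sides of the arrow. What separates them in energy? We start with a reaction energy of 3.6 kcal/mol in electronic energy between the separate, relaxed molecules of the two sides at B3LYP-D3(BJ)/def2-SVP in the gas phase. The next entry on the board is a reaction energy of 4.0 kcal/mol in electronic energy between the separate, relaxed molecules of the two sides at M06-2X/6-311+G(d,p)//B3LYP-D3(BJ)/def2-SVP in the gas phase. Beside it goes a reaction energy of 6.7 kcal/mol in electronic energy between the separate, relaxed molecules of the two sides at ωB97X-D/6-311+G(d,p)//B3LYP-D3(BJ)/def2-SVP in the gas phase. The final entry is a reaction energy of 8.5 kcal/mol in electronic energy between the separate, relaxed molecules of the two sides at ωB97X-D/def2-SVP//B3LYP-D3(BJ)/def2-SVP in the gas phase.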